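`CC(C)(C)O/[CH:3]=[CH:5]/[CH2:6][B:2](Cl)Cl>>CC(C)(C)O[C@H:3]([CH:5]=[CH2:6])[B:2](Cl)Cl`

`N#CC/[CH:3]=[CH:5]/[CH2:6][B:2](Cl)Cl>>N#CC[C@H:3]([CH:5]=[CH2:6])[B:2](Cl)Cl`

Read from left to right, both reactions drawn here are of one class: each is a 1,3-borotropic shift of an allylboron compound.

Common to both reactions is the reacting skeleton: a chain of three carbon atoms, C3, C5 and C6, with a boron atom, B2, that carries two chlorine atoms. In each reactant, C6 is a methylene carbon bonded to B2, and C3 and C5 are joined by a double bond. The reacting atoms and the bond changes are the same in the two reactions: B2-C3 forms and B2-C6 breaks, while C6-C5 rises to a double bond and C5-C3 drops to a single bond. Both chlorine atoms stay on boron throughout. The one group that differs sits on C3, the atom at which the new bond to boron forms. In the tert-butoxy member, C3 carries a tert-butoxy group through its oxygen atom. In the cyanomethyl member, C3 carries a cyanomethyl group through its methylene carbon, and the cyano group stands on that carbon. Each product has a terminal vinyl group, made up of C5 and C6, attached to C3. In each product, C3 also holds B2, a hydrogen atom and the varied group, and it is drawn as a stereocentre.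

Either member's barrier starts from the reactant at its lowest located minimum; no lower barrier is named where the two lie within 1.0 kcal/mol; every barrier below is an electronic energy at B3LYP-D3(BJ)/def2-SVP; no structure is optimised anew in the solvent model: the geometries are the gas-phase ones.

The tert-butoxy member comes to a barrier of 26.9 kcal/mol in the gas phase, the cyanomethyl member to one of 24.7 kcal/mol; between the two lies a gap of 2.2 kcal/mol, the cyanomethyl member being the lower.

In a conductor-like polarizable continuum model of acetonitrile the calculation gives 25.1 kcal/mol for the tert-butoxy member and 22.1 kcal/mol for the cyanomethyl member; the gap is 3.0 kcal/mol, and the lower barrier is the cyanomethyl member's.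

The barriers move by -1.8 kcal/mol for the tert-butoxy member and by -2.6 kcal/mol for the cyanomethyl member between the gas phase and the conductor-like model of acetonitrile; with its sign, as the cyanomethyl member's barrier less the tert-butoxy member's, the gap reads -2.2 kcal/mol and then -3.0 kcal/mol: a move of 0.8 kcal/mol.

For the 130 pairs counted in this class, which 95 reactions make up, a barrier's move has a median size of 2.6 kcal/mol, a gap's move one of 0.3 kcal/mol, and eight of ten gaps move by no more than 0.5 kcal/mol; the order that is called in the gas phase, in 88 pairs, stands in the conductor-like model of acetonitrile in 82, is turned round in none and is too close to call in 6; the count takes in this pair too.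

With a further pair of the class in view, carry the gap over from the gas phase to the conductor-like model of acetonitrile unchanged and allow 0.5 kcal/mol, which covers eight cases of ten; the barriers themselves move at least twice as far: 2.6 kcal/mol in the median against 0.3 kcal/mol; these numbers leave aside how near the continuum model comes to the truth.

This pair's gap moves by 0.8 kcal/mol, beyond the allowance of 0.5 kcal/mol; and the order stands: the lower barrier is the cyanomethyl member's in the gas phase and in the conductor-like model of acetonitrile.

How often such an estimate holds was counted on some computed cases of the class; for further cases it may hold less often.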